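The forecaster thought at once of a sigmatropic shift of the allyl group from oxygen to a ring carbon next to it. The reactant `[CH2:3]=[CH:10][CH2:6][O:1][c:8]1[cH:7][cH:12][cH:11][c:13](C(C)=O)[cH:2]1` carries an allyl ether on C8 of a benzene ring, and an acetyl group on C13. In the product `[CH2:6]=[CH:10][CH2:3][C@@H:7]1[CH:12]=[CH:11][C:13](C(C)=O)=[CH:2][C:8]1=[O:1]` the allyl group is bonded to C7 through its other end. O1-C6 breaks and C7-C3 forms. Six atoms, O1, C6, C10, C3, C7 and C8, make up the ring in which this happens, and the arrangement is a chair.

How high would the climb be? The forecaster reasoned that the main cost should be the loss of the benzene ring's cyclic conjugation on the way to the dienone. It thought that the acetyl group should help only slightly, since it was expected to make the oxygen lone pair less available to the ring (a mistake, as a meta acceptor, if anything, draws that lone pair slightly further into the ring) and to weaken the breaking bond a little. The barrier was therefore expected to lie above that of an aliphatic analogue.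

What would the two partial bonds look like? The forecaster argued that breaking should run somewhat before forming, because the ether linkage was thought to be weak and the ring carbon was expected to resist pyramidalization. The forming bond was expected to be long, and the breaking bond was expected to be stretched but still the shorter of the two.

Where on the path would the saddle point lie? The forecaster judged that the ring should still keep much of its benzene character there, and that both partial bonds should remain some way from their product values. Its guess was a central transition state.

Now the geometry. The ether bond starts with O1-C6 measuring 1.42 Å at the reactant end of the path, and the new bond ends with C7-C3 measuring 1.57 Å at the product end of the path. Between these ends the optimised saddle point, chair-shaped and marked by a single imaginary frequency of 379i cm-1, has C7-C3 measuring 2.19 Å at the transition state. On this distance, the forecast of 2.22 Å for C7-C3 was 0.03 Å too long, which counts as a hit.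

The partner bond in the same structure shows O1-C6 measuring 2.13 Å. The forecast of 1.95 Å for O1-C6 was 0.18 Å too short.

How do the two stretches share the motion across the saddle? In the calculation, of the stretching of the two forming and breaking bonds in the imaginary mode, C7-C3 makes up 51%.

How far have the bonds come? For what follows, the charges are IAO charges and the bond orders are of Wiberg's kind, in the IAO basis, at B3LYP-D3(BJ)/def2-SVP. The forming bond has a bond order of 0.38 for C7-C3 at the transition state, and the breaking one a bond order of 0.29 for O1-C6. Counted as progress, C7-C3 has made 40% of its change in bond order, whereas O1-C6 has made 70% of its change in bond order. The carbonyl to be is visible in a bond order of 1.45 for C8-O1, and the ring bond next to it in a bond order of 1.17 for C7-C8. The bonds outside the six-membered array take part as well, with a bond order of 1.60 for C12-C11 and a bond order of 1.54 for C13-C2. The oxygen goes from O1 with a charge of -0.33 e at the reactant end of the path to O1 with a charge of -0.44 e at the transition state. On average the two forming and breaking bonds stand at 55% of their change in bond order. As to the place of the saddle point on the path, the blind forecast that the transition state would be central holds: the saddle point is central.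

What remains is the energy. Throughout, energies are given in electronic energy at ωB97M-V/def2-TZVP//B3LYP-D3(BJ)/def2-SVP in the gas phase, unless something else is named, and a barrier is counted from the minimum at the reactant end of the path. The dienone end of the path gives a reaction energy in electronic energy between the minima at the two ends of the path at ωB97M-V/def2-TZVP//B3LYP-D3(BJ)/def2-SVP in the gas phase that comes to 11.5 kcal/mol. The climb to the chair saddle point is a barrier in electronic energy above the minimum at the reactant end of the path at ωB97M-V/def2-TZVP//B3LYP-D3(BJ)/def2-SVP in the gas phase that comes to 40.2 kcal/mol. Against that figure, the blind forecast of 33.0 kcal/mol for the barrier in electronic energy above the minimum at the reactant end of the path at ωB97M-V/def2-TZVP//B3LYP-D3(BJ)/def2-SVP in the gas phase was 7.2 kcal/mol too low.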